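Let us put on the board what the forecaster could see, and what it could not. It saw the drawn structures, the list of bonds that change, and the question. It saw no energy and no geometry of the saddle point.

The reactants are `C=C1C[C:8](=O)[C:5]1=O` and `[H][H]`, and the product is the single open-chain molecule `C=C(C[CH:8]=O)[CH:5]=O`. The ring of the first reactant has four carbon atoms. Two of them, C5 and C8, each carry a carbonyl oxygen and are bonded to each other. A third ring carbon carries the exocyclic methylene group, and this carbon is the other ring neighbour of C5. Between the pictures of reactant and product four bonds change. C5-C8 breaks and Ha-Hb breaks. C5-Ha forms and C8-Hb forms. The four reacting atoms make a ring of four at the saddle point, and each carbonyl carbon is an aldehyde carbon in the product.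

Now the reasoning from the structures alone. The forecaster reasoned that the bond between the two carbonyl carbons should be a weak one, since the neighbouring carbonyl groups would repel each other. It reasoned that opening the small ring would help as well. Against this, the forecaster argued that a square exchange of two sigma bonds for two others would be poorly matched in orbital symmetry. It thought that dihydrogen would have no low empty orbital to take up electron density. The forecaster concluded that the weak bond and the ring opening would take only a slice off a barrier expected for an uncatalysed addition of this kind. For the geometry, the forecaster pictured the bond between the two hydrogens as stretched but still present, and it expected the new bond from C5 to Ha to be still long. It judged that bond making and bond breaking would both stand near the middle of their change, so it expected a central transition state.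

We turn to the calculation, geometry before energy. The saddle point shows lengths of 1.64 Å for C5-Ha and 1.51 Å for C8-Hb and 1.00 Å for Ha-Hb and 2.04 Å for C5-C8 at the transition state. For what follows, bond orders are Wiberg bond orders in the IAO basis and charges are IAO charges, at B3LYP-D3(BJ)/def2-SVP on the data set's geometries. On how far the two breaking bonds have come: Ha-Hb has made 70% of its change in bond order at the transition state, and C5-C8 has made 61% of its change in bond order. On the two forming bonds: C5-Ha has made 20% of its change in bond order, and C8-Hb has made 41% of its change in bond order. So bond breaking has come further, and bond making less far, than the forecaster guessed in placing both near the middle. Over all four, on average the four forming and breaking bonds stand at 48% of their change in bond order.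

Next we need the energies, and for these barriers are counted from the separate reactants, each as the data set optimised it on its own; unless something else is named they are given in electronic energy, in the gas phase, at B3LYP-D3/TZVP. The energies are the RGD1 data set's own, at B3LYP-D3/TZVP; the set assigned the saddle point to this reaction with a trained classifier and reports no path followed from it at a DFT level; bond orders and charges are ours, at B3LYP-D3(BJ)/def2-SVP on the data set's geometries. The calculation gives a barrier of 57.4 kcal/mol in electronic energy at B3LYP-D3/TZVP in the gas phase (above the separate reactants, each as the data set optimised it on its own). For the step as a whole the calculation gives a reaction energy of -38.3 kcal/mol in electronic energy at B3LYP-D3/TZVP in the gas phase (between the molecules of the two sides, each as the data set optimised it on its own). For the way back it gives a reverse barrier of 95.7 kcal/mol in electronic energy at B3LYP-D3/TZVP in the gas phase (above the product as the data set optimised it on its own).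

Now we go through the guesses one by one. On the height: the blind forecast of 70.0 kcal/mol for the barrier in electronic energy at B3LYP-D3/TZVP in the gas phase (above the separate reactants, each as the data set optimised it on its own) came out 12.6 kcal/mol too high. On the bond from carbon to hydrogen: the blind forecast of 1.55 Å for C5-Ha at the transition state came out 0.09 Å too short, which counts as a hit. On the bond between the two hydrogens: the forecast of 1.05 Å for Ha-Hb came out 0.05 Å too long, which counts as a hit. On the look of the saddle point: the blind forecast that the transition state would be central holds: the saddle point is central.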